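Two bonds have to be made in `O=C1CC[N+:7](=[CH2:8])[N-:6]1.Clc1cccc([C:2]#[CH:3])c1>>O=C1CC[N:7]2[CH2:8][CH:3]=[C:2](c3cccc(Cl)c3)[N:6]12`, C8-C3 and N6-C2, and no pair of bonded atoms comes apart. The step drawn here, read from left to right, is a 1,3-dipolar cycloaddition of an azomethine imine to an alkyne.

The azomethine imine is built on a five-membered ring of three carbons and two adjacent nitrogens; the carbons are a carbonyl carbon and two methylene groups. N7 carries the formal positive charge and, outside the ring, a double bond to the methylene carbon C8. N6 carries the formal negative charge and is bonded to N7 and to the carbonyl carbon. The other molecule is a terminal alkyne: C3 bears one hydrogen, and C2 bears a phenyl ring with a chlorine meta to the alkyne.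

The product is a neutral bicycle with no formal charges, made of two five-membered rings that share a nitrogen-nitrogen bond. One of these rings comes from the azomethine imine, and the other is new. In the new ring, the hydrogen-bearing alkyne carbon C3 is joined to the methylene end C8, while the aryl-bearing alkyne carbon C2 is joined to N6. C8-N7 drops to a single bond, and C3-C2 drops to a double bond. C8 is now a methylene group between N7 and C3. C2 has no hydrogen: its neighbours are N6, C3 and the chlorophenyl ring. N6 has three neighbours, N7, C2 and the carbonyl carbon.

The two levels differ in how the energy is computed, not in the structures: the geometries are those of B3LYP-D3(BJ)/def2-SVP; the energies are electronic, in the gas phase; by reaction energy is meant the difference between the separate, relaxed molecules of the two sides. For this step the calculation gives a reaction energy of -60.2 kcal/mol at B3LYP-D3(BJ)/def2-SVP and of -50.5 kcal/mol at B3LYP-D3(BJ)/def2-TZVP; the shift is +9.7 kcal/mol. Within the class, over 448 counted steps, the median shift is +9.2 kcal/mol and eight of ten fall between +8.2 kcal/mol and +10.2 kcal/mol; this step is among those counted and lies inside that span. On a further step of the class, the reaction energy at B3LYP-D3(BJ)/def2-TZVP is estimated as the one at B3LYP-D3(BJ)/def2-SVP plus 9.2 kcal/mol, give or take 1.0 kcal/mol, as far as that span reaches from the median; the margin tells how well the one level can stand in for the other in this class, not how accurate either is. On this step: -60.2 kcal/mol plus 9.2 kcal/mol gives -51.0 kcal/mol; at B3LYP-D3(BJ)/def2-TZVP the calculation gives -50.5 kcal/mol; the two values lie 0.5 kcal/mol apart, inside the margin; taken over unchanged, the value at B3LYP-D3(BJ)/def2-SVP would lie 9.7 kcal/mol from the one at B3LYP-D3(BJ)/def2-TZVP.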